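`CC(C)/[CH:1]=[S+:6]/[O-:8].Fc1cc(F)cc([C:2]#[CH:3])c1>>CC(C)[C@H:1]1[S:6][O:8][CH:3]=[C:2]1c1cc(F)cc(F)c1`

`CC(C)/[CH:1]=[S+:6]/[O-:8].CC(C)(C)[C:2]#[CH:3]>>CC(C)[C@H:1]1[S:6][O:8][CH:3]=[C:2]1C(C)(C)C`

As drawn, from left to right, either reaction is a 1,3-dipolar cycloaddition of a sulfine (a thiocarbonyl oxide) to an alkyne.

The 3,5-difluorophenyl member and the tert-butyl member differ in one place: the group on C2. In the 3,5-difluorophenyl member, C2 carries a benzene ring with a fluorine at both meta positions; in the tert-butyl member, it carries a quaternary carbon with three methyl groups. Everything else in the two drawings is the same. The sulfine is one and the same molecule in both reactions: C1 carries a hydrogen and an isopropyl group and is double-bonded to S6, which has the formal positive charge, and S6 is bonded to O8, which has the formal negative charge. The other partner is a terminal alkyne, with C2 triple-bonded to C3 and a hydrogen on C3. Two bonds form in both reactions: C1-C2 and O8-C3. C1-S6 drops to a single bond, and C2-C3 drops to a double bond. The changed group stands directly on a reacting atom, C2, which is one end of the new C1-C2 bond. Each product is a five-membered ring, running C1, S6, O8, C3, C2 and back to C1, with no formal charges. C1 is a stereocentre in that ring, still bearing its hydrogen and isopropyl group, and is the ring neighbour of C2.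

All barriers here are electronic energies in the gas phase; either member's barrier starts from the separated molecules; two barriers that lie 1.0 kcal/mol or less apart count as too close to call; one set of geometries, from B3LYP-D3(BJ)/def2-SVP, serves both levels.

At B3LYP-D3(BJ)/def2-SVP the barrier is 8.9 kcal/mol for the 3,5-difluorophenyl member and 14.9 kcal/mol for the tert-butyl member: the 3,5-difluorophenyl member has the lower barrier, by 6.0 kcal/mol.

At B3LYP-D3(BJ)/def2-TZVP one finds a barrier of 17.8 kcal/mol for the 3,5-difluorophenyl member and of 23.5 kcal/mol for the tert-butyl member; the gap is 5.7 kcal/mol, and the lower barrier is the 3,5-difluorophenyl member's.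

From B3LYP-D3(BJ)/def2-SVP to B3LYP-D3(BJ)/def2-TZVP the 3,5-difluorophenyl member's barrier moves by +8.9 kcal/mol and the tert-butyl member's by +8.6 kcal/mol; with its sign, as the tert-butyl member's barrier less the 3,5-difluorophenyl member's, the gap reads +6.0 kcal/mol and then +5.7 kcal/mol: a move of 0.3 kcal/mol.

With 562 pairs of 457 reactions of this class counted, barriers move by 8.1 kcal/mol in the median, gaps by 0.6 kcal/mol, each taken without its sign; in eight of ten pairs the gap moves by 1.0 kcal/mol at most; counted over the 276 pairs whose gap is called at B3LYP-D3(BJ)/def2-SVP: the same order at B3LYP-D3(BJ)/def2-TZVP in 217, the other order in none, too close to call in 59; this pair is one of those counted.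

If a further pair of this class is in question, the gap at B3LYP-D3(BJ)/def2-SVP stands for the gap at B3LYP-D3(BJ)/def2-TZVP, give or take 1.0 kcal/mol in eight cases of ten; a single barrier is another matter: its median move, 8.1 kcal/mol, is at least twice the gap's, 0.6 kcal/mol; how true either level is lies outside these numbers.

Worked on this pair: a move of 0.3 kcal/mol, within the allowance of 1.0 kcal/mol; the pair's order holds: the 3,5-difluorophenyl member has the lower barrier at B3LYP-D3(BJ)/def2-SVP and at B3LYP-D3(BJ)/def2-TZVP.

How often such an estimate holds was counted on some computed cases of the class; for further cases it may hold less often.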